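Before any bond is discussed, what has to be known about the two molecules, and where do their frontier orbitals lie? Partner A is `[CH2:9]=[S+:8][O-:7]`, which bears O7, S8 and C9, and partner B is `[CH:3]#[C:1]c1cccnc1`, which bears C1 and C3. Their filled frontier levels are the HOMO of partner A at -7.3 eV at B3LYP-D3(BJ)/def2-SVP and the HOMO of partner B at -6.9 eV at B3LYP-D3(BJ)/def2-SVP. Their empty frontier levels are the LUMO of partner A at -2.3 eV at B3LYP-D3(BJ)/def2-SVP and the LUMO of partner B at -1.5 eV at B3LYP-D3(BJ)/def2-SVP. Which pairing of a filled with an empty orbital lies closer? The gap from the HOMO of partner B to the LUMO of partner A at B3LYP-D3(BJ)/def2-SVP, 4.6 eV, is smaller than the gap from the HOMO of partner A to the LUMO of partner B at B3LYP-D3(BJ)/def2-SVP, 5.8 eV.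

The step as drawn is `[CH2:9]=[S+:8][O-:7].c1cncc([C:1]#[CH:3])c1>>c1cncc([C:1]2=[CH:3][CH2:9][S:8][O:7]2)c1`. As drawn, from left to right, this step is a 1,3-dipolar cycloaddition of a sulfine (a thiocarbonyl oxide) to an alkyne.

What do the structures demand? In partner A, C9 is a methylene end doubly bonded to S8, and S8 is bonded to O7; S8 carries the formal positive charge and O7 the formal negative one. In partner B, C1 bears the pyridine ring and C3 bears a hydrogen. Two bonds form, C9-C3 and O7-C1, and a five-membered ring of C1, C3, C9, S8 and O7 closes. C9-S8 drops to a single bond, and C3-C1 drops to a double bond.

Does the path stop at an intermediate on its way? The path has a single stage. How long are the two new contacts at the saddle point? There the reacting atoms form a ring of five atoms, with C9-C3 at 2.06 Å and O7-C1 at 2.63 Å at the transition state. The product has a C9-C3 distance of 1.51 Å at the product end of the path and an O7-C1 distance of 1.36 Å.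

Distances alone leave open what the electrons have done. From here on, by bond order is meant the Wiberg bond order in the IAO basis, by charge the IAO charge, at B3LYP-D3(BJ)/def2-SVP. Which new bond has come further? The bond order of O7-C1 at the transition state, 0.16, is smaller than that of C9-C3, 0.41. In terms of progress, C9-C3 has covered 40% of the way to its product bond order at the transition state, and O7-C1 has covered 15% of the way to its product bond order. Along the path C9-C3 changes before O7-C1. And the bonds of the reactants that lose order? The saddle point has a C9-S8 bond order of 1.34 at the transition state, a C3-C1 bond order of 2.45 and an S8-O7 bond order of 1.21. Where on the path does this structure lie? The saddle point is early.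

Only now comes the question of cost, and its convention has to be plain: energies are given in electronic energy at ωB97M-V/def2-TZVP//B3LYP-D3(BJ)/def2-SVP in the gas phase, unless something else is named, and a barrier is counted from the separated molecules. How much does the height depend on the method? Across the methods, the barrier in electronic energy above the separated molecules in the gas phase, always with the saddle point and the minima on both sides as optimised at B3LYP-D3(BJ)/def2-SVP, comes to 9.9 kcal/mol at B3LYP-D3(BJ)/def2-SVP, 15.6 kcal/mol at M06-2X/6-311+G(d,p), 14.5 kcal/mol at M06-2X/6-31G(d), 9.6 kcal/mol at PBE0-D3(BJ)/def2-SVP and 20.8 kcal/mol at ωB97M-V/def2-TZVP. What does a continuum of polar surroundings do to it? For one such model, going from the gas phase to a conductor-like polarizable continuum model of acetonitrile at B3LYP-D3(BJ)/def2-SVP, in electronic energy, raises the barrier, counted from the separated molecules, by 1.1 kcal/mol. Where does the step end? It closes with a reaction energy in electronic energy between the separate, relaxed molecules of the two sides at ωB97M-V/def2-TZVP//B3LYP-D3(BJ)/def2-SVP in the gas phase that comes to -53.1 kcal/mol.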